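The drawing `C/[N:9]=[CH:4]/[CH:7]=[C:8](/c1cccc(Cl)c1)[O:3][C:5](C)=O>>C[N:9](/[CH:4]=[CH:7]\[C:8](c1cccc(Cl)c1)=[O:3])[C:5](C)=O` puts a methyl group on N9 and, on C5, a methyl group and a carbonyl oxygen. C8 carries a meta-chlorophenyl group and O3, and C4 and C7 each carry one hydrogen.

As drawn, from left to right, this step is a 1,5-shift of an acyl group from oxygen to nitrogen.

What is the reactant? It holds an imine and an enol acetate in one open chain. N9 is doubly bonded to C4, C4 is singly bonded to C7, and C7 is doubly bonded to C8. O3 links C8 to the acetyl carbon C5. As drawn, C4 and O3 stand on the same side of the double bond between C7 and C8.

What is the product? It is an amide at N9, which now holds three carbons: its methyl carbon, C4 and C5. It is also an aryl ketone at C8. As drawn, N9 and C8 stand on the same side of the double bond between C4 and C7.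

Which bonds change? N9-C5 forms and O3-C5 breaks, as C5 passes from O3 to N9. C4-C7 rises to a double bond, and C8-O3 rises to a double bond. N9-C4 drops to a single bond, and C7-C8 drops to a single bond.

The zero of every barrier is the reactant at its lowest located minimum; the geometries are those optimised in the gas phase, and a solvent model enters by single-point energies on them; barriers are told in electronic energy, at B3LYP-D3(BJ)/def2-SVP.

The barrier of this step is 7.5 kcal/mol in the gas phase, 6.7 kcal/mol in a conductor-like polarizable continuum model of acetonitrile; that makes a shift of -0.8 kcal/mol.

With 155 steps of this class counted, the barrier shifts by a median of -1.8 kcal/mol, in eight of ten steps by -2.9 kcal/mol to -0.5 kcal/mol; this step belongs to those counted and lies within that span.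

If a further step of this class is in question, the barrier in the gas phase less 1.8 kcal/mol serves as the estimate of the one in the conductor-like model of acetonitrile, plus or minus 1.3 kcal/mol, the farthest that the span runs from its median; no error of a continuum model is in that margin, only the spread of the shift; more than half of the median shift is margin here (1.3 kcal/mol of 1.8 kcal/mol): the direction carries to a further step, the size much less so.

For the step at hand, 7.5 kcal/mol less 1.8 kcal/mol gives 5.7 kcal/mol; the barrier computed in the conductor-like model of acetonitrile is 6.7 kcal/mol, a distance of 1.0 kcal/mol, inside the margin; the barrier in the gas phase, left as it is, lies 0.8 kcal/mol from the value computed in the conductor-like model of acetonitrile: nearer than the rule's estimate.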